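Look at what is attached to the reacting atoms. The azide `COC(=O)C[N:1]=[N+:3]=[N-:4]` is a chain of three nitrogens, N1, N3 and N4, with the plus charge drawn on N3 and the minus charge on N4. N1 carries a methylene group, and that methylene group carries a methyl ester. N4 is the bare end of the chain, with no group on it. The other partner, `COC(=O)[C:5]#[N:6]`, is smaller: its cyano group is C5 and N6, and the carbonyl carbon of a second methyl ester sits directly on C5. N6 is bare too. So each partner has one end bearing an ester-containing group and one bare nitrogen end.

Written out with its labels, the step is `COC(=O)C[N:1]=[N+:3]=[N-:4].COC(=O)[C:5]#[N:6]>>COC(=O)C[n:1]1[n:3][n:4][n:6][c:5]1C(=O)OC`. The step drawn here, read from left to right, is a 1,3-dipolar cycloaddition of an organic azide to a cyano group. Two new bonds are needed: N1-C5 forms and N4-N6 forms. The product has a five-membered ring made of four nitrogens and one carbon. In that ring N1 is bonded to N3 and C5, and N6 sits between N4 and C5. C5-N6 is drawn as a triple bond on the left and as a ring bond on the right. The ester on C5 and the ester-bearing methylene group on N1 end up on neighbouring ring atoms.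

That leaves three plain questions for a chemist who wants to run this: where is the top of the path, how high is it, and how much of the bonding change has been made up there?

On the bookkeeping: the setting, unless another is named: electronic energy, B3LYP-D3(BJ)/def2-SVP, the gas phase, with a barrier measured from the complex of the two partners. By bond order is meant the Wiberg bond order in the IAO basis, by charge the IAO charge. The path has a single stage.

The atoms to watch along the path are N1 and C5, and N4 and N6. At 2% of the stretch of the path in which the bonds change, the electronic energy at B3LYP-D3(BJ)/def2-SVP in the gas phase is 11.8 kcal/mol above the complex of the two partners, with N1-C5 at 2.34 Å (bond order 0.09), N4-N6 at 2.54 Å (0.05).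

Where does the transition state lie on the way? 41% of the stretch of the path in which the bonds change lies before the transition state.

How high does it stand? The calculation gives a barrier of 22.8 kcal/mol above the complex of the two partners, in electronic energy at B3LYP-D3(BJ)/def2-SVP in the gas phase, and beside it a barrier of 26.3 kcal/mol above the complex of the two partners, in electronic energy at ωB97M-V/def2-TZVP//B3LYP-D3(BJ)/def2-SVP in the gas phase.

How much of their change in bond order have the forming bonds made at that top? At the transition state the two forming bonds stand, on average, at 29% of their change in bond order; under 40% counts as early and over 60% as late, so it is early; the per cent of the stretch measures something else, the place on the way.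

Now look again at N1-C5 and N4-N6, this time at the far side of the top. At 100% of the stretch of the path in which the bonds change, the electronic energy at B3LYP-D3(BJ)/def2-SVP in the gas phase is 23.1 kcal/mol below the complex of the two partners, with N1-C5 at 1.38 Å (bond order 1.20), N4-N6 at 1.41 Å (1.24). At 100% of that stretch the path is not yet at its end: the energy there lies 6.3 kcal/mol above the minimum at the product end of the path. The step has a reaction energy of -29.4 kcal/mol between the minima at the two ends of the path, in electronic energy at B3LYP-D3(BJ)/def2-SVP in the gas phase.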